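Bonds to make and break, by atom label, all read off this step: `[CH:9]#[N+:7][NH-:8].COC(=O)[C:5]#[C:3]C(F)(F)F>>COC(=O)[c:5]1[cH:9][n:7][nH:8][c:3]1C(F)(F)F`. The step drawn here, read from left to right, is a 1,3-dipolar cycloaddition of a nitrile imine to an alkyne.

The bookkeeping, for later me. C9-C5 forms and N8-C3 forms: two new bonds, each joining one end of the three-atom chain to one end of the alkyne. Nothing breaks outright as drawn. C9-N7 is a triple bond in the reactant, and it drops to a double bond once the product's ring is written with alternating bonds. C5-C3 is also a triple bond in the reactant, and in that same drawing it drops to a double bond. N7-N8 stands as a link between the two nitrogens on both sides of the arrow, so the drawing gives me nothing to note there.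

Now the partners. The first molecule has three heavy atoms in a row, C9, N7 and N8. C9 carries one hydrogen, N7 carries the formal positive charge, and N8 carries the formal negative charge and one hydrogen. The second molecule is an alkyne with a different group at each end: C5 holds the methyl ester group, through the carbonyl carbon, and C3 holds the trifluoromethyl group. As drawn, the ester end C5 meets C9 and the trifluoromethyl end C3 meets N8.

New in the product is a neutral five-membered ring of C5, C9, N7, N8 and C3, with the formal charges gone. C3 now bears N8 as well as its trifluoromethyl group, and C5 bears C9 as well as its ester group.

Both barriers are electronic energies in the gas phase, counted from the complex of the two partners, on geometries from B3LYP-D3(BJ)/def2-SVP. At B3LYP-D3(BJ)/def2-SVP the saddle point lies 1.5 kcal/mol below the separated molecules and above the complex to which they first bind, 6.6 kcal/mol below them: the barriers here count from that complex. The depth of the complex is no sharp number here: in a double-zeta basis close partners borrow each other's basis functions, and that lowers both the complex and the transition state by a few kcal/mol against the separated molecules. At B3LYP-D3(BJ)/def2-SVP this step's barrier is 5.1 kcal/mol, at ωB97M-V/def2-TZVP 5.9 kcal/mol: a move by +0.8 kcal/mol. Of its class 153 steps are computed alike: for them that move has a median of +1.8 kcal/mol, and eight of ten lie between +0.7 kcal/mol and +2.9 kcal/mol: this step lies inside that span. What to allow for on a next step of this class computed alike: 1.1 kcal/mol around the barrier at B3LYP-D3(BJ)/def2-SVP with the class's median added, as in eight of ten or more of these steps. This step's own sum, 6.9 kcal/mol, misses its barrier at ωB97M-V/def2-TZVP by 1.0 kcal/mol: within the allowance; with nothing added the two barriers lie 0.8 kcal/mol apart; this step is itself among the 153 steps counted.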